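The forecaster could see the two drawn structures, the list of changing bonds, the level and the medium; it saw no geometry of the saddle point and no energy. The reactant is `C[N:1](/[C:9](N)=[N:3]/N)[C:4](C)(C)C` and the product is `C/[N:1]=[C:9](/N)[N:3](N)[C:4](C)(C)C`. In the reactant the tert-butyl carbon C4 is bonded to N1, which also bears a methyl group and is bonded to C9. In the product C4 is bonded to N3, the nitrogen that bears an amino group. Between the two pictures C4-N1 breaks and C4-N3 forms. As drawn, N1-C9 rises to a double bond and C9-N3 drops to a single bond. The four reacting atoms N1, C9, N3 and C4 form a four-membered ring at the transition state.

The forecaster reasoned that an alkyl shift of this kind could not have a low-lying delocalised transition state. It pictured C4 bonded weakly to both nitrogens, like a tertiary cation bridged by an anionic three-atom fragment. The forecaster thought that the three methyl groups would stabilise positive charge on C4, and that the nitrogen framework with its amino groups would carry the negative charge. The tert-butyl group should therefore migrate more easily than a methyl group would. The forecaster judged that the small ring and two long partial bonds would nevertheless cost energy, so it expected the barrier to be high. The forecaster assumed that the two sides would differ little in energy, and it concluded that the transition state should be central. Both partial bonds were expected to be stretched to about the same length, with the breaking bond guessed marginally the shorter.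

At the saddle point the calculation gives 2.41 Å for C4-N3 and 2.38 Å for C4-N1 at the transition state. On these two distances: C4-N3 at the transition state, 2.41 Å, and C4-N1, 2.38 Å, are about the same. On what bond order and charge mean in what comes next: the charges are IAO charges and the bond orders are of Wiberg's kind, in the IAO basis, at B3LYP-D3(BJ)/def2-SVP on the data set's geometries. The calculation gives a C4-N3 bond order of 0.28 at the transition state and a C4-N1 bond order of 0.29. Within the three-atom fragment it gives an N1-C9 bond order of 1.43 and a C9-N3 bond order of 1.37. On how far each has come: C4-N3 has made 30% of its change in bond order, and C4-N1 has made 71% of its change in bond order. On the two changing bonds to C4: at the transition state, C4-N1 is further along than C4-N3. For both of them: on average the two forming and breaking bonds stand at 50% of their change in bond order at the transition state. The calculation also gives a synchronicity of 0.60 at the transition state. The charge picture at the migrating group is a charge of 0.22 e on C4 at the transition state, beside a charge of -0.40 e on N1 and a charge of -0.32 e on N3.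

The question of height comes next, and it needs a convention: barriers are counted from the reactant as the data set optimised it on its own; unless something else is named they are given in electronic energy, in the gas phase, at B3LYP-D3/TZVP. The saddle point and the energies, at B3LYP-D3/TZVP, come from the RGD1 data set, which assigned the saddle point to this reaction with a trained classifier and reports no path followed from it at a DFT level; ours, on the data set's geometries, are the bond orders and charges, at B3LYP-D3(BJ)/def2-SVP. For the forward step the calculation gives a barrier in electronic energy at B3LYP-D3/TZVP in the gas phase (above the reactant as the data set optimised it on its own) that comes to 62.6 kcal/mol. Between the two sides it gives a -0.8 kcal/mol reaction energy in electronic energy at B3LYP-D3/TZVP in the gas phase (between the molecules of the two sides, each as the data set optimised it on its own). For the way back it gives a 63.4 kcal/mol reverse barrier in electronic energy at B3LYP-D3/TZVP in the gas phase (above the product as the data set optimised it on its own).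

The verdicts can now be taken item by item. On the barrier: the blind forecast of 41.0 kcal/mol for the barrier in electronic energy at B3LYP-D3/TZVP in the gas phase (above the reactant as the data set optimised it on its own) lies 21.6 kcal/mol under the calculated value. On the forming bond: the blind forecast of 2.20 Å for C4-N3 at the transition state is 0.21 Å shorter than the calculated value. On the breaking bond: the forecast of 2.15 Å for C4-N1 is 0.23 Å shorter than the calculated value. On the position of the saddle point: the blind forecast that the transition state would be central holds: the transition state is central.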